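`CN(C)C(=O)[C@]1(C)C[C@H:2]2[C:4](=O)[O:3][C@@H:7]1[CH:9]=[CH:1]2`

Start with what stands on the reacting atoms. The carbon ring of the reactant has six members. C2 bears one hydrogen and the lactone carbonyl carbon C4, and its ring neighbours are the alkene carbon C1 and a methylene. C7 bears one hydrogen and the lactone oxygen O3, and its ring neighbours are the alkene carbon C9 and a quaternary carbon carrying a methyl group and the dimethylamide group. C1 and C9 are joined by the one carbon-carbon double bond of the reactant. The bridge of C4 and O3 spans C2 and C7.

The reaction as drawn is `CN(C)C(=O)[C@]1(C)C[C@H:2]2[C:4](=O)[O:3][C@@H:7]1[CH:9]=[CH:1]2>>O=[C:4]=[O:3].CN(C)C(=O)[C@]1(C)C[CH:2]=[CH:1][CH:9]=[CH:7]1`. Two bonds break, C2-C4 and C7-O3. C4 and O3 leave with the carbonyl oxygen as carbon dioxide, and C4-O3 goes from a single to a double bond. In the drawn ring that stays behind, C2-C1 and C9-C7 are double bonds and C1-C9 is a single bond.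

As drawn, from left to right, this step is a retro-Diels-Alder loss of carbon dioxide from the bicyclic adduct of a 2-pyrone and an alkene.

What should one expect from these structures alone? One would expect a thermally allowed pericyclic process with a single transition state and both bonds lengthening in the same motion. The forecaster reasoned that C7-O3 would stretch more readily than C2-C4. It expected C2-C4 to lag behind. The forecaster argued that loss of so stable a small molecule would give the step a large driving force. It concluded that the transition state would be early. The forecaster estimated a barrier from what it thought typical of bridged bicyclic lactones that expel carbon dioxide.

How many stages does the path have? The blind forecast that the path would run in one stage holds: the path has a single stage.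

For the energies that come next, barriers are counted from the minimum at the reactant end of the path; unless something else is named they are given in electronic energy, in the gas phase, at B3LYP-D3(BJ)/def2-SVP. As for the bonds, the bond orders are of Wiberg's kind, in the IAO basis. The bonds to watch are C7-O3 and C2-C4. At 1% of the stretch of the path in which the bonds change the electronic energy at B3LYP-D3(BJ)/def2-SVP in the gas phase is 9.7 kcal/mol above the minimum at the reactant end of the path, with C2-C4 at 1.52 Å (bond order 0.93), C7-O3 at 1.62 Å (0.82).

In what order do C7-O3 and C2-C4 change? The blind forecast that C7-O3 would change before C2-C4 along the path holds: along the path C7-O3 changes before C2-C4. In figures, C7-O3 reaches half of its change at 38% of the stretch of the path in which the bonds change, and C2-C4 reaches half of its change at 60% of that stretch.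

Where does the transition state lie? The transition state comes at 52% of that stretch. Of the two breaking bonds, at the transition state, C7-O3 is further along than C2-C4. The blind forecast that the transition state would be early does not hold: judged by how far the bond changes have come, the transition state is central.

How high is the barrier? The calculation gives a barrier in electronic energy above the minimum at the reactant end of the path at B3LYP-D3(BJ)/def2-SVP in the gas phase that comes to 31.6 kcal/mol. Right beside it stands a barrier in electronic energy above the minimum at the reactant end of the path at ωB97M-V/def2-TZVP//B3LYP-D3(BJ)/def2-SVP in the gas phase that comes to 39.1 kcal/mol. The blind forecast of 33.0 kcal/mol for the barrier in electronic energy above the minimum at the reactant end of the path at B3LYP-D3(BJ)/def2-SVP in the gas phase came out 1.4 kcal/mol too high, which counts as a hit.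

Now C2-C4 and C7-O3 once more, at the top of the climb. At 51% of the stretch of the path in which the bonds change the electronic energy at B3LYP-D3(BJ)/def2-SVP in the gas phase is 31.6 kcal/mol above the minimum at the reactant end of the path, with C2-C4 at 1.77 Å (bond order 0.61), C7-O3 at 2.19 Å (0.28).

The point at 51% of that stretch is not the path's end: its energy stands 40.3 kcal/mol above the minimum at the product end of the path. The step as a whole has a reaction energy in electronic energy between the minima at the two ends of the path at B3LYP-D3(BJ)/def2-SVP in the gas phase that comes to -8.7 kcal/mol.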